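Start with the drawing: `CC(C)(C)[C:3](=[CH2:7])[CH2:5][O:1][S@@:8](C)=O>>CC(C)(C)[C:3]([CH2:7][S@:8](C)(=O)=[O:1])=[CH2:5]`. C3 is the middle carbon of the allyl unit and carries a tert-butyl group. Its two neighbours are C5, a methylene joined to O1, and C7, the methylene end of the double bond. O1 links to S8, and S8 bears a methyl group and a second oxygen.

The step drawn here, read from left to right, is a [2,3] rearrangement of an allyl sulfinate to an allyl sulfone. Reading across the arrow, C7-S8 forms and C5-O1 breaks. C3-C5 rises to a double bond, C7-C3 drops to a single bond, and O1-S8 rises to a double bond. At the transition state the reacting atoms form a ring of five atoms.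

How high is the barrier for this step? How far does that figure move when the kind of energy changes? One saddle point can carry several barrier numbers, and the ground rules come first. For a start, the level is ωB97M-V/def2-TZVP//B3LYP-D3(BJ)/def2-SVP in the gas phase and the energies are given in electronic energy, unless something else is named; a barrier is counted from the reactant at its lowest located minimum.

The starting figure for this step is a 36.0 kcal/mol barrier in electronic energy above the reactant at its lowest located minimum at ωB97M-V/def2-TZVP//B3LYP-D3(BJ)/def2-SVP in the gas phase.

Zero-point energy is the vibrational energy that a molecule keeps even in its lowest vibrational state. With that term in place, the step has a 34.7 kcal/mol barrier in electronic energy with zero-point energy above the reactant at its lowest located minimum at ωB97M-V/def2-TZVP//B3LYP-D3(BJ)/def2-SVP in the gas phase. Going from electronic energy to electronic energy with zero-point energy at B3LYP-D3(BJ)/def2-SVP in the gas phase lowers the barrier, counted from the reactant at its lowest located minimum, by 1.3 kcal/mol.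

Enthalpy is the next kind of energy, and here the step has a 34.4 kcal/mol barrier in enthalpy above the reactant at its lowest located minimum at ωB97M-V/def2-TZVP//B3LYP-D3(BJ)/def2-SVP in the gas phase. Going from electronic energy to enthalpy at B3LYP-D3(BJ)/def2-SVP in the gas phase lowers the barrier, counted from the reactant at its lowest located minimum, by 1.6 kcal/mol.

Free energy comes next, and the step carries a 35.8 kcal/mol barrier in free energy (harmonic, 1 atm) above the reactant at its lowest located minimum at ωB97M-V/def2-TZVP//B3LYP-D3(BJ)/def2-SVP in the gas phase. Going from electronic energy to free energy (harmonic, 1 atm) at B3LYP-D3(BJ)/def2-SVP in the gas phase moves the barrier, counted from the reactant at its lowest located minimum, by 0.2 kcal/mol, which counts as about the same. A different treatment of the low modes gives a 35.2 kcal/mol barrier in free energy (low modes after Grimme, 1 atm) above the reactant at its lowest located minimum at ωB97M-V/def2-TZVP//B3LYP-D3(BJ)/def2-SVP in the gas phase.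

The standard state is the last thing to change. The harmonic treatment now gives a 35.8 kcal/mol barrier in free energy (harmonic, 1 M) above the reactant at its lowest located minimum at ωB97M-V/def2-TZVP//B3LYP-D3(BJ)/def2-SVP in the gas phase. The treatment of the low modes after Grimme gives a 35.2 kcal/mol barrier in free energy (low modes after Grimme, 1 M) above the reactant at its lowest located minimum at ωB97M-V/def2-TZVP//B3LYP-D3(BJ)/def2-SVP in the gas phase.

Where does this step lead? The calculation reports a reaction energy in electronic energy between the minima at the two ends of the path at B3LYP-D3(BJ)/def2-SVP in the gas phase that comes to 3.7 kcal/mol. It also reports a reaction energy in electronic energy between the minima at the two ends of the path at ωB97M-V/def2-TZVP//B3LYP-D3(BJ)/def2-SVP in the gas phase that comes to -10.9 kcal/mol.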